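`C[c:5]1[cH:9][cH:8]c(=O)o[cH:1]1.FC(F)(F)[C:6]#[CH:4]>>C[C:5]1=[CH:9][C@@H:8]2C(=O)O[C@H:1]1[CH:4]=[C:6]2C(F)(F)F`

`C[c:5]1[cH:9][cH:8]c(=O)o[cH:1]1.c1csc([C:6]#[CH:4])c1>>C[C:5]1=[CH:9][C@@H:8]2C(=O)O[C@H:1]1[CH:4]=[C:6]2c1cccs1`

Taken from left to right as drawn, the one reaction is a Diels-Alder reaction of a 2-pyrone with an alkyne and so is the other.

The single change between the two structures is the group on C6: a trifluoromethyl group in the trifluoromethyl member and, in the 2-thienyl member, a 2-thienyl group bound through the ring carbon next to sulfur. In each member the left-hand side holds two molecules. One, common to both members, is a six-membered pyrone ring with a methyl group on C5, with C1 bound to the ring oxygen and C8 bound to the carbonyl carbon. The other is a terminal alkyne, with C4 carrying hydrogen and C6 carrying the varied group. The right-hand side of each member is one molecule, a bicyclic lactone. It has two bonds that the left-hand side lacks: C8-C6 forms and C1-C4 forms. These new bonds make C8 and C1 bridgeheads, linked by three two-atom bridges: C9 and C5, the carbonyl carbon and the ring oxygen, and C6 and C4. No bond breaks outright. C8-C9 and C5-C1 drop to single bonds, C9-C5 rises to a double bond, and the triple bond C6-C4 is a double bond on the right-hand side. On each side the varied group stands directly on C6, an atom whose bonds change; on the right-hand side C6 is bound to C8, C4 and that group.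

Lower means further towards the negative; at 1.0 kcal/mol or less apart, two reaction energies are too close to call; either member's reaction energy is a difference between the separate, relaxed molecules of the two sides: right-hand side less left-hand side; only the medium changes; the reaction energies stay electronic and at B3LYP-D3(BJ)/def2-SVP; structures are not part of the comparison: reactants and products are the gas-phase ones in both media.

The reaction energies in the gas phase are -45.9 kcal/mol (the trifluoromethyl member) and -39.8 kcal/mol (the 2-thienyl member): the trifluoromethyl member is lower in reaction energy by 6.1 kcal/mol.

In a conductor-like polarizable continuum model of toluene the reaction energy of the trifluoromethyl member is -45.2 kcal/mol and that of the 2-thienyl member -39.0 kcal/mol; the two differ by 6.2 kcal/mol, with the trifluoromethyl member the lower.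

Subtracting the trifluoromethyl member's reaction energy from the 2-thienyl member's gives the energy of a formal exchange: the 2-thienyl member's reaction forwards, the trifluoromethyl member's backwards.

The shifts from the gas phase to the conductor-like model of toluene are +0.7 kcal/mol (the trifluoromethyl member) and +0.8 kcal/mol (the 2-thienyl member); that takes the difference from +6.1 kcal/mol to +6.2 kcal/mol: a change of 0.1 kcal/mol.

From 315 reactions of this class 533 pairs were formed and counted: a reaction energy shifts by 1.1 kcal/mol in the median, a difference by 0.3 kcal/mol (sizes only); eight in ten differences change by 0.5 kcal/mol at most; a lower member is named in the gas phase in 414 pairs; in the conductor-like model of toluene that member stays lower in 395, gives way in none, and the call is too close in 19; that count includes this pair.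

Given a further pair from this class, estimate the difference in the conductor-like model of toluene by the one in the gas phase; eight times out of ten the two lie within 0.5 kcal/mol; of the 414 ranked pairs the ranking survives in 395; one reaction energy alone shifts by 1.1 kcal/mol in the median, at least double the 0.3 kcal/mol of a difference; what is measured is the change of medium, not the error of the continuum model.

In this pair the difference changes by 0.1 kcal/mol, within the rule's 0.5 kcal/mol; in the gas phase as in the conductor-like model of toluene, the lower reaction energy belongs to the trifluoromethyl member.

How often such an estimate holds was counted on some computed cases of the class; for further cases it may hold less often.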